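Start with the drawing, and with nothing else: `CC(C)C/[CH:3]=[CH:8]/[CH2:2][SiH2:5]C>>CC(C)C[C@H:3]([SiH2:5]C)[CH:8]=[CH2:2]`. On the left, Si5 carries a methyl group and two hydrogens and is bonded to the methylene carbon C2. C2 is joined to C8, and C8 is double-bonded to C3, which bears one hydrogen and an isobutyl group. On the right, Si5 is bonded to C3, which keeps its isobutyl group, and C2 has become a methylene end. The step drawn here, read from left to right, is a 1,3-silyl shift of an allylsilane. So Si5-C3 forms and Si5-C2 breaks in the same step, while C8-C3 drops to a single bond and C2-C8 rises to a double bond.

What has to be known before anyone quotes a barrier for this? Which kind of energy is meant, from which zero, and by which method? Does the figure move when one of those choices changes? And where does the path end?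

A height needs a convention. In what comes next, unless something else is named, an energy here is an electronic energy at ωB97M-V/def2-TZVP on geometries from B3LYP-D3(BJ)/def2-SVP in the gas phase, and a barrier is counted from the reactant at its lowest located minimum. On that footing the step has a barrier of 47.8 kcal/mol in electronic energy above the reactant at its lowest located minimum at ωB97M-V/def2-TZVP//B3LYP-D3(BJ)/def2-SVP in the gas phase.

Now the kinds of energy, one at a time. What does zero-point energy do to the figure? Including it, the calculation finds a barrier of 46.7 kcal/mol in electronic energy with zero-point energy above the reactant at its lowest located minimum at ωB97M-V/def2-TZVP//B3LYP-D3(BJ)/def2-SVP in the gas phase. The next question concerns enthalpy. The enthalpy of activation is the enthalpy difference between the saddle point and the reactant: the electronic energy difference plus the zero-point and thermal energies, at constant pressure. For this step the value is a barrier of 46.2 kcal/mol in enthalpy above the reactant at its lowest located minimum at ωB97M-V/def2-TZVP//B3LYP-D3(BJ)/def2-SVP in the gas phase.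

What of free energy, with every mode harmonic? The step then shows a barrier of 47.8 kcal/mol in free energy (harmonic, 1 atm) above the reactant at its lowest located minimum at ωB97M-V/def2-TZVP//B3LYP-D3(BJ)/def2-SVP in the gas phase. Does the treatment of the low modes matter? Treating them separately yields a barrier of 47.4 kcal/mol in free energy (low modes after Grimme, 1 atm) above the reactant at its lowest located minimum at ωB97M-V/def2-TZVP//B3LYP-D3(BJ)/def2-SVP in the gas phase. And the standard state? The harmonic treatment at the other standard state comes to a barrier of 47.8 kcal/mol in free energy (harmonic, 1 M) above the reactant at its lowest located minimum at ωB97M-V/def2-TZVP//B3LYP-D3(BJ)/def2-SVP in the gas phase. With the low modes treated separately, that standard state brings a barrier of 47.4 kcal/mol in free energy (low modes after Grimme, 1 M) above the reactant at its lowest located minimum at ωB97M-V/def2-TZVP//B3LYP-D3(BJ)/def2-SVP in the gas phase.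

A sceptic next holds the structures still and swaps the method. How high is the same saddle point then? Keeping the structures of the saddle point and of the minima on both sides as B3LYP-D3(BJ)/def2-SVP gave them, the barrier in electronic energy above the reactant at its lowest located minimum in the gas phase is 50.3 kcal/mol at B3LYP-D3(BJ)/def2-SVP, 47.9 kcal/mol at M06-2X/6-311+G(d,p), 48.1 kcal/mol at M06-2X/6-31G(d) and 47.8 kcal/mol at ωB97M-V/def2-TZVP. How far does each alternative sit from the level that made the geometries? Going from B3LYP-D3(BJ)/def2-SVP to M06-2X/6-311+G(d,p)//B3LYP-D3(BJ)/def2-SVP, in electronic energy in the gas phase, lowers the barrier, counted from the reactant at its lowest located minimum, by 2.4 kcal/mol. With the other basis set, going from B3LYP-D3(BJ)/def2-SVP to M06-2X/6-31G(d)//B3LYP-D3(BJ)/def2-SVP, in electronic energy in the gas phase, lowers the barrier, counted from the reactant at its lowest located minimum, by 2.2 kcal/mol.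

Where does the step lead? The path shows a reaction energy in electronic energy between the minima at the two ends of the path at B3LYP-D3(BJ)/def2-SVP in the gas phase that comes to 4.3 kcal/mol. The step has a reaction energy in electronic energy between the minima at the two ends of the path at ωB97M-V/def2-TZVP//B3LYP-D3(BJ)/def2-SVP in the gas phase that comes to 4.1 kcal/mol.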